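`Fc1ccc(-c2cn[c:9]([N:6]=[N+:5]=[N-:2])[n:3]c2)cc1`

Start with what hangs on the reacting carbon. C9 is a ring carbon of a pyrimidine; it carries an azide group through N6 and has the ring nitrogen N3 as a direct neighbour. On its other side stands the second ring nitrogen, which has no labelled part in the drawn change. Across the ring from C9 sits a phenyl group, with fluorine on the phenyl carbon opposite the point of attachment, and that group stays on its carbon throughout. The azide chain runs N6, N5, N2, with a formal plus on N5 and a formal minus on the end atom N2. The step as drawn is `Fc1ccc(-c2cn[c:9]([N:6]=[N+:5]=[N-:2])[n:3]c2)cc1>>Fc1ccc(-c2cn[c:9]3[n:6][n:5][n:2][n:3]3c2)cc1`. One molecule goes in and one comes out, with the same atoms, so nothing has to be added or lost. Walk along the chain from N3: through C9, N6 and N5 one arrives at N2, so a bond between N2 and N3 closes a ring. The product carries a five-membered ring of four nitrogens and one carbon, a tetrazole ring. It is fused to the six-membered ring of the starting material, and the two rings share one carbon-nitrogen bond. As drawn, N3-N2 forms, while C9-N6 rises to a double bond and N6-N5 drops to a single bond. N3 starts with two neighbours and ends with three, and C9 keeps its three neighbours. Both formal charges of the azide are gone in the product as drawn. What the drawings leave open is the height of the saddle point between these two structures. No structure was relaxed in a solvent: each number there rests on single points at the gas-phase geometries and is set against the gas phase; energies are electronic, at B3LYP-D3(BJ)/def2-SVP, the barrier counted from the minimum at the reactant end of the path; 0.5 kcal/mol or less counts as about the same. The calculation gives this ring closure a barrier of 24.9 kcal/mol in the gas phase. For acetonitrile, the conductor-like model lowers the barrier by 2.1 kcal/mol; SMD lowers it by 3.1 kcal/mol. For toluene, the conductor-like model lowers the barrier by 1.0 kcal/mol; SMD lowers it by 1.7 kcal/mol. Acetonitrile leaves the barrier 1.1 kcal/mol below where toluene leaves it, both in the conductor-like model. The charges are IAO charges. The labelled atoms are the ring carbon C9, the ring nitrogen N3 and the azide nitrogens N6, N5 and N2; at them N3-N2 forms, C9-N6 rises to a double bond, N6-N5 drops to a single bond, and N5-N2, though still double in the product's Kekulé form, changes its computed bond order. The labelled atoms bear 0.39 e less charge, whatever its sign, at the transition state than at the reactant end of the path. Take 100 steps computed alike whose labelled atoms bear over 0.10 e less charge, signs aside, at the transition state: acetonitrile in the conductor-like model lowers the barrier in 31 of them, leaves it about the same in 36 and raises it in 33; this step is among the 31 with the lower barrier; in SMD acetonitrile lowers this step's barrier.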